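Which bonds have to be made and broken in `Clc1cs[c:9]([N:5]=[N+:8]=[N-:6])[n:7]1>>Clc1cs[c:9]2[n:5][n:8][n:6][n:7]12`? One new bond forms, N7-N6, and every other connection between atoms on the left stands on the right as well. As drawn, from left to right, this step is an azide-tetrazole ring closure.

What do you have on the left? You have a single molecule, a thiazole: a five-membered ring of sulfur, C9, N7 and two other carbons. The azide group stands on C9, with N5 bound to the ring, N8 in the middle and N6 at the open end. As drawn, N8 carries the formal plus charge and N6 the formal minus charge.

What stands at the reacting atoms? C9 is bound to three atoms: the ring sulfur, N7 and N5. N7 is bound to C9 and to the ring carbon that bears the chlorine, so the chlorine stands next to that nitrogen's carbon neighbour, one atom away from N7. The remaining ring carbon, with its hydrogen, lies between the chlorinated carbon and the sulfur.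

Now walk along the chain from the open end: N6, N8, N5, C9, N7. That makes five atoms, so a bond between N6 and N7 closes a five-membered ring. You can count it in the product on the right: four nitrogens and C9. The old ring is still there, and the two rings share C9-N7. N7 now has three neighbours, where it had two on the left, and the right side is drawn with no formal charges.

What becomes of the bonds along the way? C9-N5, a single bond in the drawing on the left, gains double-bond character. N8-N6 links the same two nitrogens on both sides, now as part of the new ring. The chlorine, the sulfur and the ring hydrogen stand on the same atoms on both sides of the arrow.

How far a bond has come means the share that it has made of its change in Wiberg bond order between the path's two ends; energies are electronic, at B3LYP-D3(BJ)/def2-SVP, in the gas phase, counted from the minimum at the reactant end of the path. The barrier comes to 26.2 kcal/mol, the reaction energy to +10.2 kcal/mol. At the saddle point N7-N6 measures 1.90 Å (bond order 0.52). 42%: so far the forming bond has come at the saddle point; over 382 steps of the class, computed alike, the median is 36%, and the middle eight tenths run from 23% to 39%: this step lies over the upper end of that span. Up to a reaction energy of +0.9 kcal/mol, their median, these steps make up the half with the lower reaction energies, with saddle points at a median of 25%; the other half at 38%: in this class the bonds have come less far at the saddle points of the steps with the lower reaction energies; this step is of the half with the higher reaction energies. Three classes, computed alike and ordered by their median reaction energies, each with that median and, behind it, the median of how far the bonds have come at its saddle points: an intramolecular Diels-Alder reaction, 166 steps: -36.3 kcal/mol, 35%; a [2+2] cycloaddition of a ketene with a carbonyl compound to a beta-lactone, 342 steps: -30.7 kcal/mol, 34%; this step's class, 382 steps: +0.9 kcal/mol, 36%. A next step of this step's class has 13 points to allow for around the class's median: eight of ten or more of its steps keep within that; less far the lower that next step's reaction energy. At the more reliable ωB97M-V/def2-TZVP the median reaction energy for this step's class would be about -5 kcal/mol in place of +0.9 kcal/mol, so over half of the steps counted for it are downhill, not uphill.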